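`C1C[C:2](=[O+:7][O-:4])C1.CC(C)C[NH2:3]`

Two ring methylene groups flank the reacting carbon C2, a member of a four-membered ring of carbon atoms, and C2 is drawn doubly bonded to O7; next to the reacting nitrogen N3 stands the methylene carbon of an isobutyl group. The step as drawn is `C1C[C:2](=[O+:7][O-:4])C1.CC(C)C[NH2:3]>>CC(C)C[NH:3][C:2]1([O:7][OH:4])CCC1`. As drawn, from left to right, this step is an addition of an N-H bond across a carbonyl oxide. Two molecules stand on the left. One is `[O-:4][O+:7]=[C:2]1CCC1`, the oxide of cyclobutanone. Its O7 bears a formal positive charge and is singly bonded to the terminal O4, which bears a formal negative charge. The other is `CC(C)C[NH2:3]`, isobutylamine, whose N3 carries two hydrogens, one of them named H3. A single molecule stands on the right, `CC(C)C[NH:3][C:2]1([O:7][OH:4])CCC1`, and it has no formal charges. C2-N3 forms and joins the two molecules. H3 passes from N3 to O4: N3-H3 breaks and O4-H3 forms. C2-O7 drops to a single bond. On the product side, C2 bears both N3 and O7, O4 ends a hydroperoxy group, and N3 carries one remaining hydrogen.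

Each reaction energy is taken between the separate, relaxed molecules of the two sides; both levels are run on one set of geometries, from B3LYP-D3(BJ)/def2-SVP; electronic energies in the gas phase are used throughout. This step's reaction energy reads -45.2 kcal/mol at B3LYP/def2-SVP and -51.5 kcal/mol at B3LYP-D3(BJ)/def2-SVP: the reaction energy shifts by -6.3 kcal/mol. In this class, with 41 steps counted, the median shift is -6.8 kcal/mol and eight of ten fall between -8.6 kcal/mol and -5.0 kcal/mol; among those counted, this step lies inside that span. With a further step of this class in hand, its reaction energy at B3LYP/def2-SVP less 6.8 kcal/mol stands for the one at B3LYP-D3(BJ)/def2-SVP, give or take 1.8 kcal/mol, as far as that span reaches from the median; such a margin covers the move from one level to the other and says nothing of the error left at the second. For this step the rule yields -45.2 kcal/mol less 6.8 kcal/mol, that is -52.0 kcal/mol; the calculation at B3LYP-D3(BJ)/def2-SVP has -51.5 kcal/mol; the two values lie 0.5 kcal/mol apart, inside the margin; if the 6.8 kcal/mol is left out, the gap comes to 6.3 kcal/mol.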